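The bonds to make and to break are read off the reaction as drawn: `COC(=O)[N-:5][N+:4](C)=[CH2:7].Fc1ccc([C:8]#[CH:2])cc1>>COC(=O)[N:5]1[N:4](C)[CH2:7][CH:2]=[C:8]1c1ccc(F)cc1`. As drawn, from left to right, this step is a 1,3-dipolar cycloaddition of an azomethine imine to an alkyne. On the left stand two molecules. The azomethine imine is an open chain of three atoms. Its methylene end, C7, is double-bonded to N4, which bears a methyl group and the formal positive charge. N5, single-bonded to N4, bears the formal negative charge and a methoxycarbonyl group. The alkyne is a terminal one: C2 carries a hydrogen atom, and C8, triple-bonded to C2, carries a phenyl ring with a fluorine atom in the para position. On the right stands one molecule, which holds all the atoms of the two partners. Two new bonds appear in it. C7-C2 forms between the methylene end and the hydrogen-bearing alkyne carbon, and N5-C8 forms between the anionic nitrogen and the aryl-bearing alkyne carbon. C7-N4 drops to a single bond. C2-C8, a triple bond on the left, is a double bond on the right. No link between two atoms is gone outright: the drawing shows bonds added and bond multiplicities reduced. The product holds a five-membered ring with two nitrogen atoms side by side. No formal charge remains on N4 or N5. N5 and C8, neighbours in the ring, bear the methoxycarbonyl group and the aryl group. All energies are electronic energies in the gas phase; both levels are run on one set of geometries, from B3LYP-D3(BJ)/def2-SVP; a reaction energy is the difference between the separate, relaxed molecules of the two sides. The reaction energy of this step is -66.1 kcal/mol at B3LYP-D3(BJ)/def2-SVP, -65.4 kcal/mol at ωB97M-V/def2-TZVP; the shift is +0.7 kcal/mol. Within the class, over 137 counted steps, the median shift is +1.7 kcal/mol and eight of ten fall between +0.7 kcal/mol and +2.8 kcal/mol; this step is among those counted and lies at the lower end of that span. For a further step of this class, the reaction energy at ωB97M-V/def2-TZVP is estimated as the one at B3LYP-D3(BJ)/def2-SVP plus 1.7 kcal/mol, allowing 1.1 kcal/mol, as far as that span reaches from the median; it is the shift's spread that the margin measures: how near either level comes to the true value is another matter. This step by the rule: -66.1 kcal/mol plus 1.7 kcal/mol comes to -64.4 kcal/mol; at ωB97M-V/def2-TZVP the calculation gives -65.4 kcal/mol, a gap of 1.0 kcal/mol, inside the margin.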